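The reaction as drawn is `O=c1o[cH:9][cH:2][cH:8][cH:4]1.COB(OC)[CH:6]=[CH2:7]>>COB(OC)[C@H:6]1[C@@H:4]2C(=O)O[C@@H:9]([CH:2]=[CH:8]2)[CH2:7]1`, and the bonds to be made in it are C4-C6 and C9-C7.

As drawn, from left to right, this step is a Diels-Alder reaction of a 2-pyrone with an alkene.

What are the two molecules on the left? One is a six-membered ring of five carbons and one oxygen, with a carbonyl group in the ring beside the ring oxygen. Its partner is an alkene of two carbons, C6 and C7, and a boron atom bearing two methoxy groups stands on C6.

What sits at the four reacting atoms? C4 is the ring carbon next to the carbonyl carbon, and C9 is the ring carbon next to the ring oxygen. Each of them carries one hydrogen. C6 carries one hydrogen beside its boron atom, and C7 is a methylene end.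

What is gone on the product side? No bond breaks. Drawn with alternating bonds, the ring has its double bonds at C2-C9 and C4-C8. C6-C7, C4-C8 and C2-C9 each drop to a single bond, and C8-C2 rises to a double bond.

What is the product? It is one bicyclic molecule with C4 and C9 as bridgeheads. Three bridges of two atoms each join them: C8 and C2; the carbonyl carbon and the ring oxygen, a cyclic ester; and C6 and C7.

Reaction energies are differences between the separate, relaxed molecules of the two sides; the two levels differ in how the energy is computed, not in the structures: the geometries are those of B3LYP-D3(BJ)/def2-SVP; electronic energies in the gas phase are used throughout.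

For this step the calculation gives a reaction energy of -25.4 kcal/mol at B3LYP-D3(BJ)/def2-SVP and of -29.7 kcal/mol at ωB97M-V/def2-TZVP, a shift of -4.3 kcal/mol.

For this class (317 counted steps), the same change of level shifts the reaction energy by -5.2 kcal/mol in the median, by -6.4 kcal/mol to -4.2 kcal/mol in eight of ten; this step, one of those counted, lies inside that span.

With a further step of this class in hand, take 5.2 kcal/mol off its reaction energy at B3LYP-D3(BJ)/def2-SVP to estimate the one at ωB97M-V/def2-TZVP, usually to within 1.2 kcal/mol, as far as that span reaches from the median; the margin is on the shift between the two levels alone, not on how accurate either level is.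

Applied to this step, the rule turns -25.4 kcal/mol into -30.6 kcal/mol (less 5.2 kcal/mol), against -29.7 kcal/mol at ωB97M-V/def2-TZVP; the difference, 0.9 kcal/mol, is inside the margin.

How often such an estimate holds was counted on some computed cases of the class; for further cases it may hold less often.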